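At the reactant end of the path two separate molecules lie side by side, with every bond still as drawn. One is `CC[N+:8](=[CH2:6])[O-:9]`, in which N8 carries an ethyl group, a formal positive charge, a double bond to the methylene carbon C6 and a single bond to the negatively charged O9. The other is `O=C(C(F)(F)F)[CH:2]=[CH2:5]`, a terminal alkene C5-C2 whose inner carbon C2 bears the trifluoroacetyl group. The product `CC[N:8]1[CH2:6][CH2:5][C@H:2](C(=O)C(F)(F)F)[O:9]1` is a saturated ring of five members.

Reading the two ends against each other gives the list of changes. C6-C5 forms and O9-C2 forms. C6-N8 drops to a single bond, and C5-C2 drops to a single bond as well. The formal charges on N8 and O9 are gone in the product, and C2 has become a stereocentre that carries both O9 and the acyl group. In the calculation the reacting atoms form a ring of five atoms at the transition state, and the arrangement located is endo, with the enone s-cis.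

The drawn structures leave several matters open. How high is the barrier? Where on the path does the transition state lie? Do the two new bonds close in step, or does one of them run in front of the other?

Two conventions are needed for what comes next. For the bonding descriptors, charges are IAO charges and bond orders are Wiberg bond orders in the IAO basis. For the energetics, unless something else is named, an energy here is an electronic energy at B3LYP-D3(BJ)/def2-SVP in the gas phase, and a barrier is counted from the complex of the two partners.

The place to begin is the start of the stretch, where the two separations that are to become ring bonds can be compared directly: 3% into the stretch of the path in which the bonds change, the electronic energy at B3LYP-D3(BJ)/def2-SVP in the gas phase stands at 3.9 kcal/mol above the complex of the two partners; C6-C5 is 2.70 Å long (bond order 0.09), O9-C2 is 2.64 Å long (0.05).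

The top of the profile comes next. As to its position, the transition state lies at 39% of the stretch of the path in which the bonds change. The optimised saddle point corresponds to a barrier of 9.8 kcal/mol in electronic energy above the complex of the two partners at B3LYP-D3(BJ)/def2-SVP in the gas phase. A single-point evaluation on the same geometry yields a barrier of 13.3 kcal/mol in electronic energy above the complex of the two partners at ωB97M-V/def2-TZVP//B3LYP-D3(BJ)/def2-SVP in the gas phase.

Beyond the summit the quantity to watch is again the pair of new contacts, the carbon-carbon one and the carbon-oxygen one, each with its length and its bond order. A point on the product side of the summit serves for this: 74% into the stretch of the path in which the bonds change, the electronic energy at B3LYP-D3(BJ)/def2-SVP in the gas phase stands at 2.4 kcal/mol above the complex of the two partners; C6-C5 is 1.61 Å long (bond order 0.89), O9-C2 is 1.96 Å long (0.49).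

There remains the question of sequence, which the computed bond orders settle over the whole stretch: along the path O9-C2 lags behind C6-C5.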